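This case begins at the reactant end of the path, where two separate molecules stand and neither of the new bonds exists. The reaction as drawn is `Fc1ccc([C:4]#[N+:8][O-:1])cc1.CS[C:9]#[CH:7]>>CS[c:9]1[o:1][n:8][c:4](-c2ccc(F)cc2)[cH:7]1`. As drawn, from left to right, this step is a 1,3-dipolar cycloaddition of a nitrile oxide to an alkyne.

On the left stands a benzene ring that carries fluorine and, para to it, C4. C4 is joined by a triple bond to N8, and N8 is joined to O1; the drawing places a formal positive charge on N8 and a formal negative charge on O1. On the right stands a two-carbon unit: C7 carries a hydrogen, C9 carries the sulfur of the methylthio group, and a triple bond joins the two. Comparing the two sides of the drawing, two bonds form: C4-C7 and O1-C9. The drawn product holds a new ring of five members, with the sulfur on C9 and the fluorinated aryl group on C4. In that ring O1 stands between C9 and N8, and C7, with its hydrogen, between C4 and C9. The triple bonds C4-N8 and C7-C9 of the drawing both end up as bonds of that ring, and so does N8-O1.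

What the drawing leaves open is the course of the reaction between these two ends, and for that the calculation is needed. In what follows, energies are given in electronic energy at B3LYP-D3(BJ)/def2-SVP in the gas phase and a barrier is counted from the complex of the two partners, unless something else is named. Charges are IAO charges and bond orders are Wiberg bond orders in the IAO basis.

Where on the path does the transition state lie? 17% of the stretch of the path in which the bonds change lies before the transition state. How far have the bond changes come there? Judged by how far the bond changes have come at the transition state, 18% on average (under 40% early, over 60% late), the transition state is early; the per cent of the stretch says where it lies on the way, which is another measure. Attention belongs on C4-C7 and O1-C9, and the calculation finds that the point at 17% of the stretch of the path in which the bonds change has an electronic energy at B3LYP-D3(BJ)/def2-SVP in the gas phase of 16.5 kcal/mol above the complex of the two partners, with 2.11 Å for C4-C7 (bond order 0.31), 2.82 Å for O1-C9 (0.13). The step carries a 16.5 kcal/mol barrier in electronic energy above the complex of the two partners at B3LYP-D3(BJ)/def2-SVP in the gas phase. Beside it stands a 20.8 kcal/mol barrier in electronic energy above the complex of the two partners at ωB97M-V/def2-TZVP//B3LYP-D3(BJ)/def2-SVP in the gas phase.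

Do C4-C7 and O1-C9 change together or one after the other? Along the path O1-C9 lags behind C4-C7. C4-C7 is half changed at 29% of the stretch of the path in which the bonds change, and O1-C9 is half changed at 69% of that stretch. The path has a single stage.

Then the same two bonds, C4-C7 and O1-C9, come up again: the point at 99% of the stretch of the path in which the bonds change has an electronic energy at B3LYP-D3(BJ)/def2-SVP in the gas phase of 65.3 kcal/mol below the complex of the two partners, with 1.44 Å for C4-C7 (bond order 1.19), 1.46 Å for O1-C9 (1.04). At 99% of that stretch the path is not yet at its end: the energy there lies 8.3 kcal/mol above the minimum at the product end of the path. The step comes with a reaction energy that comes to -73.6 kcal/mol in electronic energy between the minima at the two ends of the path at B3LYP-D3(BJ)/def2-SVP in the gas phase.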